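`C[c:4]1[c:7](N)[n:1][nH][c:8]1O`

The new bond lies in a ring of three atoms at the saddle point: N1, C8 and the nitrogen that bears hydrogen, which is joined to both. In the reactant `C[c:4]1[c:7](N)[n:1][nH][c:8]1O` these atoms belong to a ring of five, where N1 and C8 are linked only through that nitrogen on one side and through C7 and C4 on the other. C8 carries the hydroxyl group, C7 the amino group, C4 the methyl group.

What has to happen to reach `C[C:4]1=[C:7](N)[N:1]2N[C:8]21O`? The bond C8-N1 forms across the ring. The product as drawn has a double bond between C7 and C4, while C8-C4 and C7-N1 are drawn single. One ring has become two, which share the new bond.

How high is the saddle point of such a closure, and how does the answer depend on the level at which it is asked? The saddle point and the minima on both sides of it were optimised at B3LYP-D3(BJ)/def2-SVP; every other level is a single point on those geometries. A word on conventions comes before any energy: what follows is electronic energy at B3LYP-D3(BJ)/def2-SVP in the gas phase wherever nothing else is named, with each barrier counted from the minimum at the reactant end of the path.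

What do the three levels give for the climb? According to the calculation, the barrier in electronic energy above the minimum at the reactant end of the path in the gas phase, always with the saddle point and the minima on both sides as optimised at B3LYP-D3(BJ)/def2-SVP, comes to 85.3 kcal/mol at B3LYP-D3(BJ)/def2-SVP, 84.5 kcal/mol at B3LYP/def2-SVP and 82.5 kcal/mol at M06-2X/def2-TZVP.

And what lies at the other end of the path? At the geometry's own level the calculation gives a reaction energy in electronic energy between the minima at the two ends of the path at B3LYP-D3(BJ)/def2-SVP in the gas phase that comes to 75.4 kcal/mol. With the dispersion term left out, it gives a reaction energy in electronic energy between the minima at the two ends of the path at B3LYP/def2-SVP//B3LYP-D3(BJ)/def2-SVP in the gas phase that comes to 74.5 kcal/mol. The third level yields a reaction energy in electronic energy between the minima at the two ends of the path at M06-2X/def2-TZVP//B3LYP-D3(BJ)/def2-SVP in the gas phase that comes to 69.6 kcal/mol.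

How does the barrier respond to the dispersion term alone? The calculation finds that at B3LYP-D3(BJ)/def2-SVP, in electronic energy, the D3(BJ) dispersion term moves the barrier, counted from the minimum at the reactant end of the path, by 0.8 kcal/mol, which counts as about the same.

What remains is the change of both functional and basis set on the same structures. Here the calculation finds that, set against B3LYP-D3(BJ)/def2-SVP, M06-2X/def2-TZVP//B3LYP-D3(BJ)/def2-SVP lowers the barrier, counted from the minimum at the reactant end of the path, by 2.8 kcal/mol, both in electronic energy in the gas phase.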